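One reactant, two channels, and the same bonds change in both. The reactant is `C/[C:8](N)=[CH:2]/[C:3](O)=[C:9](\C)N`, a chain of four reacting carbons, C8, C2, C3 and C9, drawn with double bonds at C8-C2 and at C3-C9. C8 and C9 each carry a methyl group and an amino group, C3 carries the hydroxyl group, and C2 carries a hydrogen.

Between reactant and product a ring of four atoms closes. C9-C8 forms. C3-C9 drops to a single bond. C8-C2 drops to a single bond. C3-C2 rises to a double bond. The product is a cyclobutene with two neighbouring ring carbons that each bear a methyl group and an amino group.

What differs is how the product is written. Channel 2 gives `C[C@]1(N)C(O)=C[C@@]1(C)N`, with the arrangement at both new ring centres drawn out. Channel 1 gives `CC1(N)C=C(O)C1(C)N`, the same skeleton with the arrangement at these centres left unspecified. The two channels make and break the same bonds, and since the unmarked drawing could stand for either diastereomer, it does not tell whether their products differ. The reactant is achiral, so the reaction gives both enantiomers, and the hand drawn cannot explain any gap between the channels' numbers. In both channels the reacting atoms form a ring of four atoms at the transition state.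

That leaves three things to ask. How far has the new bond come at each saddle point? How high is each barrier? How do the two computed product structures compare in energy?

The bond comes before the energies, and a word on the measure is needed: bond orders are Wiberg bond orders in the IAO basis, at B3LYP-D3(BJ)/def2-SVP on the data set's geometries. For the ring-closing bond, the share of its change in bond order that C9-C8 has made at the transition state of channel 1, 45%, and that at the transition state of channel 2, 45%, are about the same. On where the saddle points stand between the two sides, the transition state is central in both channels.

Now the energies, with the convention stated once: unless something else is named, an energy here is an electronic energy at B3LYP-D3/TZVP in the gas phase, and a barrier is counted from the reactant as the data set optimised it on its own. The energies are the RGD1 data set's own, at B3LYP-D3/TZVP; the set assigned each saddle point to its reaction with a trained classifier and reports no path followed from any of them at a DFT level; bond orders and charges are ours, at B3LYP-D3(BJ)/def2-SVP on the data set's geometries.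

For the climb to each saddle point the calculation gives this result: the barrier in electronic energy at B3LYP-D3/TZVP in the gas phase (above the reactant as the data set optimised it on its own) on channel 1, 51.5 kcal/mol, and that on channel 2, 51.5 kcal/mol, are about the same. The gap is the number a chemist looks at when weighing two channels, and the calculation finds that the barrier in electronic energy at B3LYP-D3/TZVP in the gas phase (above the reactant as the data set optimised it on its own) of channel 2 and that of channel 1 lie 0.0 kcal/mol apart, which counts as about the same.

What does ring closure cost overall? The calculation finds that the reaction energy in electronic energy at B3LYP-D3/TZVP in the gas phase (between the molecules of the two sides, each as the data set optimised it on its own) on channel 1, 24.4 kcal/mol, and that on channel 2, 24.2 kcal/mol, are about the same.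

As for a verdict between the two, channel 1 and channel 2 lie too close to name a winner, and the comparison is between computed paths, not between products known to differ.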